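`C[C@@:1]12CC[C@@H:7]([CH:2]=[N:3]1)[N:5]=[N:6]2>>C[C:1]1=[N:3][CH:2]=[CH:7]CC1.[N:5]#[N:6]`

`CS[C@@H]1C[C@:1]2(C)[N:3]=[CH:2][C@H:7]1[N:5]=[N:6]2>>CS[C@@H]1C[C:1](C)=[N:3][CH:2]=[CH:7]1.[N:5]#[N:6]`

Each of the two reactions drawn here, read from left to right, is a retro-Diels-Alder loss of dinitrogen from the bridged adduct of an azine and an alkene or allene.

The single change between the two structures lies on the saturated bridge: the ring carbon bonded to C7 carries two hydrogens in the hydrogen member, and one hydrogen and a methylthio group in the methylthio member. Each reactant is a bicycle with three bridges of two atoms each. The bridgeheads are C1, which bears a methyl group, and C7, which bears a hydrogen. Between them run the doubly bonded nitrogens, with N6 on C1 and N5 on C7; the doubly bonded pair of N3 and C2, with N3 on C1 and C2 on C7; and the two saturated carbons. In both members, C1-N6 and N5-C7 break. N6-N5 rises to a triple bond, C1-N3 and C7-C2 each rise to a double bond, and C2-N3 drops to a single bond. The methylthio group stands on a carbon that neither gains nor loses a bond, next to C7, an atom that loses its bond to N5. The products are dinitrogen and a ring of six atoms, five carbons and one nitrogen, with two double bonds; in the methylthio member this ring retains the methylthio group.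

At 1.0 kcal/mol or less a gap counts as too close to call; the energies at both levels rest on the geometries optimised at B3LYP-D3(BJ)/def2-SVP; the zero of both barriers is the reactant at its lowest located minimum; all barriers here are electronic energies in the gas phase.

For the hydrogen member the barrier at B3LYP-D3(BJ)/def2-SVP is 7.1 kcal/mol, for the methylthio member it is 6.0 kcal/mol: the two lie 1.1 kcal/mol apart, and the methylthio member has the lower barrier.

The hydrogen member's barrier stands at 6.0 kcal/mol and the methylthio member's at 5.0 kcal/mol at B3LYP-D3(BJ)/def2-TZVP; the gap, 1.0 kcal/mol, is too close to call.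

The barriers move by -1.1 kcal/mol for the hydrogen member and by -1.0 kcal/mol for the methylthio member between B3LYP-D3(BJ)/def2-SVP and B3LYP-D3(BJ)/def2-TZVP: the gap (the methylthio member's barrier less the hydrogen member's) goes from -1.1 kcal/mol to -1.0 kcal/mol and so moves by 0.1 kcal/mol.

With 416 pairs of 385 reactions of this class counted, the median size of a barrier's move is 1.3 kcal/mol, that of a gap's move 0.1 kcal/mol; 0.3 kcal/mol or less is the move of eight gaps in ten; taken over the 71 pairs whose gap is called at B3LYP-D3(BJ)/def2-SVP: the same order at B3LYP-D3(BJ)/def2-TZVP in 55, the other order in none, too close to call in 16; the class's count takes in this pair too.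

As for a further pair of this class, the gap at B3LYP-D3(BJ)/def2-SVP carries over to B3LYP-D3(BJ)/def2-TZVP as it is, within 0.3 kcal/mol in eight cases of ten; a barrier by itself moves by 1.3 kcal/mol in the median, at least twice as far as a gap (0.1 kcal/mol); none of these numbers says how accurate either level is.

This pair's own move of the gap, 0.1 kcal/mol, lies within the 0.3 kcal/mol that covers eight cases of ten; the pair's order, called at B3LYP-D3(BJ)/def2-SVP, comes too close to call at B3LYP-D3(BJ)/def2-TZVP.

How often such an estimate holds was counted on some computed cases of the class; for further cases it may hold less often.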